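How does this ring ketone come apart, and which bonds change on the way to its two products? Begin with what sits on and next to the reacting atoms in the reaction as drawn: `COc1ccc([C:6]2=[CH:9][CH2:2][C:1](=[O:7])[C@@H:5]2C)cc1>>COc1ccc(/[C:6]([CH:9]=[CH2:2])=[CH:5]\C)cc1.[C-:1]#[O+:7]`. As drawn, from left to right, this step is a cheletropic loss of carbon monoxide from a cyclic ketone to a diene.

The ketone on the left, `COc1ccc([C:6]2=[CH:9][CH2:2][C:1](=[O:7])[C@@H:5]2C)cc1`, has a ring of five atoms. Its carbonyl carbon C1 carries O7 and is bonded to two ring carbons, C2 and C5. C2 is a methylene carbon, and its other ring neighbour is C9. C5 carries one hydrogen and a methyl group, and it is a stereocentre as drawn. Its other ring neighbour is C6. C6 and C9 share the ring's double bond; C9 carries one hydrogen, and C6 carries a phenyl ring with a methoxy group para to the point of attachment.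

The right side holds two molecules. One is the diene `[CH2:2]=[CH:9]/[C:6](=[CH:5]/C)c1ccc(OC)cc1`, whose chain runs from C2 through C9 and C6 to C5 and on to the methyl carbon. In it, C6 stands between C9 and C5 and bears the methoxyphenyl ring, and C2 is the methylene end. The other is carbon monoxide, `[C-:1]#[O+:7]`, made up of C1 and O7, with a negative formal charge on C1 and a positive one on O7.

Two bonds break: C2-C1 is lost, and C5-C1 is lost. No pair of atoms that stands unbonded in the ketone is bonded on the product side. Along the chain, C2-C9 rises to a double bond, C6-C5 rises to a double bond, and C9-C6 drops to a single bond. The bond C1-O7 is double in the ketone and triple in carbon monoxide.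

One set of geometries, optimised at B3LYP-D3(BJ)/def2-SVP, serves both levels; a reaction energy is the difference between the separate, relaxed molecules of the two sides; electronic energies in the gas phase are used throughout. The reaction energy of this step is 24.6 kcal/mol at M06-2X/def2-TZVP, 25.6 kcal/mol at ωB97M-V/def2-TZVP: the reaction energy shifts by +1.0 kcal/mol. In this class, with 454 steps counted, the median shift is +1.8 kcal/mol and eight of ten fall between +1.0 kcal/mol and +2.6 kcal/mol; this step is among those counted and lies at the lower end of that span. With a further step of this class in hand, its reaction energy at M06-2X/def2-TZVP plus 1.8 kcal/mol stands for the one at ωB97M-V/def2-TZVP; the margin is 0.8 kcal/mol, as far as that span reaches from the median; what the margin covers is the shift's spread among the counted steps, not the error of either level. On this step: 24.6 kcal/mol plus 1.8 kcal/mol gives 26.4 kcal/mol; at ωB97M-V/def2-TZVP the calculation gives 25.6 kcal/mol; 0.8 kcal/mol apart, inside the margin.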